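Bonds to make and break, read off `Clc1cccc([S@@:3]([S:4][CH3:7])=[O:9])c1>>[CH2:7]=[S:4].Clc1cccc([S:3][OH:9])c1`: H7-O9 forms, while H7-C7 and S4-S3 break. As drawn, from left to right, this step is a syn elimination of a thiosulfinate over five centres, giving a thiocarbonyl compound and a sulfenic acid.

The reactant is a thiosulfinate with two different sulfur atoms. S3 carries O9, S4 and a carbon of the aryl ring, and the drawing gives it a defined stereo configuration. S4 is the divalent sulfur, and its two partners are S3 and C7. C7 is a methyl carbon, and H7 is one of its three hydrogens. The aryl ring is a benzene ring with chlorine meta to S3. H7 passes from C7 to O9. C7-S4 rises to a double bond. The product holding C7 and S4 is thioformaldehyde, with C7 as a methylene end. The other product is the aryl sulfenic acid, in which S3 has two neighbours, the ring carbon and O9. O9 is drawn there with a single bond to S3 and a bond to the former H7, whereas the reactant has it doubly bonded to S3 and carrying no hydrogen. S3 carries no stereo mark in this product.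

A solvent model enters by single points alone, on the geometries optimised in the gas phase; one level serves throughout, B3LYP-D3(BJ)/def2-SVP, and the energies are electronic; every barrier is taken from the reactant at its lowest located minimum. From the gas phase to a conductor-like polarizable continuum model of acetonitrile this step's barrier goes from 18.1 kcal/mol to 19.1 kcal/mol; that makes a shift of +1.0 kcal/mol. Among the steps counted for the class, 89 in all, the median of the shifts is +0.9 kcal/mol, and +0.1 kcal/mol to +1.5 kcal/mol is the span of eight in ten; this step belongs to those counted and lies within that span. If a further step of this class is in question, the estimate of the barrier in the conductor-like model of acetonitrile is the value in the gas phase plus 0.9 kcal/mol; the margin that goes with the estimate is 0.8 kcal/mol (so far does the span reach from its median); what the margin covers is the shift's spread among the counted steps, not a model's error; at 0.8 kcal/mol the margin is over half of the median's 0.9 kcal/mol: the rule says which way the barrier shifts rather than how far. Taking this step as the case, 18.1 kcal/mol plus 0.9 kcal/mol is 19.0 kcal/mol; in the conductor-like model of acetonitrile the calculation finds 19.1 kcal/mol, and that leaves 0.1 kcal/mol, inside the margin; with nothing added the gap would be 1.0 kcal/mol. A basis as small as def2-SVP describes oxidised sulfur poorly. On the same geometries the more reliable ωB97M-V/def2-TZVP gives this step a gas-phase barrier of 29.8 kcal/mol.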